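`C[SiH2:3][CH2:2]/[CH:8]=[CH:9]/c1ccoc1>>C[SiH2:3][C@H:9](c1ccoc1)[CH:8]=[CH2:2]`

`C[SiH2:3][CH2:2]/[CH:8]=[CH:9]/c1ccc(F)cc1>>C[SiH2:3][C@H:9](c1ccc(F)cc1)[CH:8]=[CH2:2]`

The two reactions drawn here belong to one class: read from left to right, each is a 1,3-silyl shift of an allylsilane.

The reacting part is the same in the 3-furyl member and the 4-fluorophenyl member. Each starts as an allylsilane: the silicon, Si3, carries one methyl group and two hydrogens and is attached to the methylene carbon C2. C2 is joined to C8, and C8 is double-bonded to C9. I read both reactions the same way: the silicon moves from one end of this three-carbon unit to the other. The Si3-C9 bond forms and the Si3-C2 bond breaks. In the same step, C8-C9 drops to a single bond and C2-C8 rises to a double bond. The one change between the members is the ring on C9, an atom that takes a new bond. In the 3-furyl member it is a furan, a five-membered ring with one oxygen, attached through a ring carbon that is not bonded to the oxygen. In the 4-fluorophenyl member it is a benzene ring with a fluorine on the carbon across from the point of attachment. In each product, C9 carries the silicon, the ring and one hydrogen, and C8 and C2 form a vinyl group on C9, with C2 as its terminal methylene.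

The numbers compared are electronic energies at B3LYP-D3(BJ)/def2-SVP; which barrier is the lower is said only for gaps over 1.0 kcal/mol; one set of geometries, from the gas phase, serves both media; either member's barrier starts from the reactant at its lowest located minimum.

In the gas phase, the 3-furyl member has a barrier of 50.9 kcal/mol and the 4-fluorophenyl member one of 47.9 kcal/mol: the two lie 3.0 kcal/mol apart, and the 4-fluorophenyl member has the lower barrier.

In a conductor-like polarizable continuum model of acetonitrile the calculation gives 49.8 kcal/mol for the 3-furyl member and 46.8 kcal/mol for the 4-fluorophenyl member: the 4-fluorophenyl member has the lower barrier, by 3.0 kcal/mol.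

Going from the gas phase to the conductor-like model of acetonitrile, the barrier of the 3-furyl member moves by -1.1 kcal/mol, that of the 4-fluorophenyl member by -1.1 kcal/mol: taken as the 4-fluorophenyl member's barrier less the 3-furyl member's, the gap is -3.0 kcal/mol before the change and after, the same to the tenth.

Taking the counted pairs of the class together, 257 pairs of 198 reactions, barriers move by 1.1 kcal/mol in the median, gaps by 0.3 kcal/mol, each taken without its sign; in eight of ten pairs the gap moves by 0.9 kcal/mol at most; 166 of the pairs have a gap that is called in the gas phase: in the conductor-like model of acetonitrile the order is kept in 160 of these, turned round in none and too close to call in 6; the count takes in this pair too.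

Where a further pair of the class comes in, the estimate of the gap in the conductor-like model of acetonitrile is the gap in the gas phase, to within 0.9 kcal/mol in eight cases of ten; against a gap's 0.3 kcal/mol, a barrier's own median move is 1.1 kcal/mol: twice as much or more; these numbers leave aside how near the continuum model comes to the truth.

The gap of this pair moves by 0.0 kcal/mol, which lies within the 0.9 kcal/mol that covers eight cases of ten; and the order stands: the lower barrier is the 4-fluorophenyl member's in the gas phase and in the conductor-like model of acetonitrile.

How often such an estimate holds was counted on some computed cases of the class; for further cases it may hold less often.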